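`CC[C:1]1=[C:6](Cl)[C:2](=[O:4])[C:3](=[O:10])[O:8]1`

A: An ethyl group sits on C1 and a chlorine on C6, and these two carbons share a double bond. Next to C6 stands C2, a ketone carbon bearing O4. Next to C2 stands C3, a second carbonyl carbon bearing O10, and C3 is bonded to the ring oxygen O8, which is bonded to C1.

B: Write the step out for me.

A: As drawn, the step is `CC[C:1]1=[C:6](Cl)[C:2](=[O:4])[C:3](=[O:10])[O:8]1>>CC[C:1]([C:6](Cl)=[C:2]=[O:4])=[O:8].[C-:3]#[O+:10]`.

B: What leaves, and what stays behind?

A: C3 leaves with O10 as carbon monoxide, `[C-]#[O+]`. The remaining atoms form the open chain `CCC(=O)C(Cl)=C=O`.

B: Which bonds have to go for that?

A: C3 is held in the ring by two single bonds, O8-C3 and C3-C2, and both break in this step. The reactant is a five-membered ring of four carbons and one oxygen, and the product side has no ring at all.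

B: What becomes of O8 once C3 has gone?

A: O8 keeps C1 as its one neighbour, and O8-C1 rises to a double bond. C1 is then the ketone carbon of the chain, and it still carries the ethyl group.

B: And the other end, at C2?

A: C2-C6 rises to a double bond, and C6-C1 drops to a single bond. C2 then sits between C6 and O4, doubly bonded to each, which makes the chain a ketene.

B: Do the chlorine and the ethyl group change their attachments?

A: Neither does: as drawn, the chlorine stays on C6 and the ethyl group on C1, so C6 ends up between the ketene carbon and the ketone carbon.

B: How high is the pass, then?

A: No structure was relaxed in a solvent: each number there rests on single points at the gas-phase geometries and is set against the gas phase; energies are electronic, at B3LYP-D3(BJ)/def2-SVP, the barrier counted from the minimum at the reactant end of the path; 0.5 kcal/mol or less counts as about the same. The ring opening that releases carbon monoxide carries a barrier of 30.9 kcal/mol in the gas phase.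

B: That is the one step, with C3 and O10 leaving the ring?

A: The conductor-like model raises the barrier by 3.6 kcal/mol in acetonitrile and raises it by 1.9 kcal/mol in toluene. SMD raises the barrier by 5.1 kcal/mol in acetonitrile and raises it by 3.1 kcal/mol in toluene. Between the conductor-like model and SMD the barrier differs most for acetonitrile: by 1.5 kcal/mol, SMD's being the higher. By charge is meant the IAO charge.

B: The labelled atoms, as drawn, are the ring atoms C1, C2, C3, C6 and O8 with the carbonyl oxygens O4 and O10; at them O8-C3 and C3-C2 break, O8-C1 and C2-C6 rise to double bonds, C6-C1 drops to a single bond, and C3-O10 becomes the triple bond of carbon monoxide.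

A: Signs aside, the labelled atoms bear about as much charge at the transition state as at the reactant end of the path. Of every 100 steps computed alike whose labelled atoms bear about as much charge, signs aside, at the transition state, acetonitrile in the conductor-like model lowers the barrier in 48, leaves it about the same in 35 and raises it in 17: this step is one of the 17 with the higher barrier; in SMD acetonitrile raises this step's barrier.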